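Notes to self on `C[C:9](=O)[OH:3].C[CH:8]=[CH2:2]>>C[C:9](=O)[CH2:2][CH:8](C)[OH:3]`. Start with what sits where. In `C[C:9](=O)[OH:3]` the carbon C9 carries a methyl group, a doubly bonded oxygen and the hydroxyl oxygen O3. In `C[CH:8]=[CH2:2]` C2 is the terminal methylene carbon, and C8 is the internal alkene carbon with a methyl group on it. In the product `C[C:9](=O)[CH2:2][CH:8](C)[OH:3]` the acetyl carbon C9 is joined to C2, and O3, still carrying its hydrogen, is joined to C8. So C9-C2 forms, O3-C8 forms, C9-O3 breaks, and C8-C2 drops to a single bond. The four reacting atoms C9, C2, C8 and O3 make a ring of four atoms at the transition state. No catalyst and no proton transfer is drawn.

What would one say from the structures alone? The forecaster reasoned that a four-center addition across an alkene is intrinsically difficult, because the orbitals involved should not line up well all at once. The barrier was therefore expected to be very high. The forecaster thought of C9 as the electrophilic site and of C2 as the nucleophilic alkene end. The methyl group on C8 was expected to stabilise positive charge there once the carbon-carbon bond had begun. The forecaster concluded that C9-C2 would change before O3-C8, and that C9-O3 would let go as the oxygen was pulled over. With the oxygen transfer expected to trail the carbon-carbon bond, the forecaster pictured a path in two stages over one saddle point. The transition state itself was guessed to be central.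

Now the path, from the reactant end. Conventions: energies are given in electronic energy at B3LYP-D3(BJ)/def2-SVP in the gas phase, unless something else is named, and a barrier is counted from the complex of the two partners. Also, by bond order is meant the Wiberg bond order in the IAO basis. At the start of the stretch I look at how C9 and O3 stand opposite the two alkene carbons: at 1% of the stretch of the path in which the bonds change the electronic energy at B3LYP-D3(BJ)/def2-SVP in the gas phase is 24.1 kcal/mol above the complex of the two partners, with C9-C2 at 2.34 Å (bond order 0.06), O3-C8 at 2.36 Å (0.01), C9-O3 at 1.38 Å (1.00).

Next question: how high is the top, and where is it? At the top the calculation finds a barrier in electronic energy above the complex of the two partners at B3LYP-D3(BJ)/def2-SVP in the gas phase that comes to 56.9 kcal/mol. The second level gives a barrier in electronic energy above the complex of the two partners at ωB97M-V/def2-TZVP//B3LYP-D3(BJ)/def2-SVP in the gas phase that comes to 58.3 kcal/mol. On the height: the blind forecast of 65.0 kcal/mol for the barrier in electronic energy above the complex of the two partners at B3LYP-D3(BJ)/def2-SVP in the gas phase came out 8.1 kcal/mol too high. As for the location, the transition state comes at 44% of the stretch of the path in which the bonds change. The blind forecast that the transition state would be central holds: judged by how far the bond changes have come, the transition state is central.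

Just past the top, the thing to check is what the oxygen is doing between its old carbon and its new one: at 51% of the stretch of the path in which the bonds change the electronic energy at B3LYP-D3(BJ)/def2-SVP in the gas phase is 55.3 kcal/mol above the complex of the two partners, with C9-C2 at 1.77 Å (bond order 0.66), O3-C8 at 1.92 Å (0.46), C9-O3 at 1.67 Å (0.55).

Do the bonds around the oxygen go one by one? In the calculation, along the path C9-O3 and O3-C8 change together. For the two forming bonds at the saddle point, at the transition state, C9-C2 is further along than O3-C8. Regarding their sequence over the whole path, the blind forecast that C9-C2 would change before O3-C8 along the path has the numbers leaning its way: they put C9-C2 ahead, though not by enough on every measure for a firm call. Finally the shape of the path: the forecast that the path would run in two stages does not hold: the path has a single stage.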